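The problem as set: take the step `C[CH2:5]O/[CH:8]=[CH:1]/O>>C[C@H:5]1O[C@H:8]1[CH2:1]O`, in which the enol ether `CCO/C=C/O` becomes the epoxide alcohol `C[C@H]1O[C@H]1CO`. How high is the barrier, and what is the reaction energy? The convention for the answer is this: barriers are counted from the reactant as the data set optimised it; unless something else is named they are given in electronic energy with zero-point energy, in the gas phase, at ωB97X-D3/def2-TZVP. The saddle point and the energies at ωB97X-D3/def2-TZVP come from the data set of Grambow, Pattanaik and Green, which checked that the motion of the imaginary mode fits the bonds that change and reports no path followed down from the saddle point; ours, on the data set's geometries, are the bond orders, the charges and any energy named at B3LYP-D3(BJ)/def2-SVP. The data set lists this step in the opposite direction: the side told here as the reactant is the one that it lists as the product, and the barrier told here is counted from the data set's own energies of the saddle point and of that side.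

The solution begins with the drawn structures. In the reactant, C5 is the methylene carbon of the ethyl group; it carries a methyl group, the hydrogen H5 and the ether oxygen. That oxygen is bonded to C8, and C8 is double-bonded to C1, which carries the hydroxyl group. In the product, C5 and C8 are bonded to each other and both to the same oxygen, so an epoxide ring has closed. C1 now sits outside that ring as a saturated carbon with the hydroxyl group and with the former H5.

Which bonds change can be read from that comparison. C5-H5 breaks. C1-H5 forms. C5-C8 forms. C8-C1 drops to a single bond. The reacting atoms are C5, H5, C1 and C8, and at the saddle point they make a ring of four atoms. There is one molecule on each side, so this is a rearrangement within a single small chain.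

How high should the barrier be? The forecaster reasoned that the hydrogen sits on a saturated carbon, which it mistook for an unactivated one although C5 is α to the ether oxygen, and it thought that the cyclic arrangement needed to hand the hydrogen over would be small and bent. It also expected the closing of the epoxide to carry a cost that would be felt when the barrier is reached. The forecaster judged that the methyl group, the hydroxyl group and the ether oxygen would help somewhat, but it thought that this could not make up for giving up a carbon-hydrogen bond and a pi bond at once. The forecaster therefore expected a very high barrier.

The calculation gives a barrier in electronic energy with zero-point energy at ωB97X-D3/def2-TZVP in the gas phase (above the reactant as the data set optimised it) that comes to 101.5 kcal/mol. On the barrier: the blind forecast of 68.0 kcal/mol for the barrier in electronic energy with zero-point energy at ωB97X-D3/def2-TZVP in the gas phase (above the reactant as the data set optimised it) was 33.5 kcal/mol too low. For the two sides set against each other, the calculation gives a reaction energy in electronic energy with zero-point energy at ωB97X-D3/def2-TZVP in the gas phase (between the two sides as the data set optimised them) that comes to -0.5 kcal/mol. The way back from the epoxide has a 102.0 kcal/mol reverse barrier in electronic energy with zero-point energy at ωB97X-D3/def2-TZVP in the gas phase (above the product as the data set optimised it).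

What does the saddle point look like? The forecaster expected the forming bond to hydrogen to be stretched beyond its final length. It expected the new carbon-carbon bond to be long as well, since it thought that ring closure would come behind the motion of the hydrogen.

The calculated saddle point shows lengths of 1.67 Å for C5-H5 and 1.51 Å for C1-H5 and 1.83 Å for C5-C8 at the transition state. For reference, the calculation gives a C1-H5 distance of 1.09 Å in the product as the data set optimised it and a C5-C8 distance of 1.46 Å. On the bond from hydrogen to C1: the blind forecast of 1.45 Å for C1-H5 at the transition state was 0.06 Å too short, which counts as a hit. On the ring-closing bond: the forecast of 2.15 Å for C5-C8 was 0.32 Å too long. The structure has a single imaginary frequency of 1854i cm-1.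

How far has each bond changed in that one picture? A word on terms: by bond order is meant the Wiberg bond order in the IAO basis, by charge the IAO charge, at B3LYP-D3(BJ)/def2-SVP on the data set's geometries. On the breaking bond: C5-H5 has made 85% of its change in bond order at the transition state. On the two forming bonds: C1-H5 has made 24% of its change in bond order, and C5-C8 has made 31% of its change in bond order. For the former double bond the calculation gives a bond order of 1.11 for C8-C1. The hydrogen itself carries a charge of 0.11 e on H5 in the reactant as the data set optimised it and a charge of 0.31 e on H5 at the transition state. Over all three bonds, the three forming and breaking bonds have made 46% of their change in bond order on average, and the saddle point is central.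

Answer: a barrier of 101.5 kcal/mol in electronic energy with zero-point energy at ωB97X-D3/def2-TZVP in the gas phase (above the reactant as the data set optimised it); a reaction energy of -0.5 kcal/mol in electronic energy with zero-point energy at ωB97X-D3/def2-TZVP in the gas phase (between the two sides as the data set optimised them).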